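Start with the bonds to make and the bonds to give up, by their atom labels: `[CH2:8]=[O+:5][O-:9].c1cc([CH:6]=[CH2:7])cs1>>c1cc([C@H:6]2[O:9][O:5][CH2:8][CH2:7]2)cs1`. The step drawn here, read from left to right, is a 1,3-dipolar cycloaddition of a carbonyl oxide to an alkene. C8-C7 and O9-C6 are the two new bonds on the product side. On the left, C8 is the methylene carbon of the carbonyl oxide `[CH2:8]=[O+:5][O-:9]`, double-bonded to the central oxygen O5, which bears the positive formal charge, while the terminal oxygen O9 bears the negative one. The partner is the alkene `[CH2:7]=[CH:6]c1ccsc1`, a thiophene with a vinyl group, and C6 and C7 are its two alkene carbons. C6 carries one hydrogen and the thiophene ring, attached through a ring carbon one atom away from sulfur. C7 is a methylene end. The new bond C8-C7 joins two methylene carbons, and the new bond O9-C6 joins the terminal oxygen to the carbon bearing the thiophene ring. C8-O5 drops to a single bond. C7-C6 also drops to a single bond. The product `c1cc([C@@H:6]2[CH2:7][CH2:8][O:5][O:9]2)cs1` is one neutral molecule: a five-membered ring with two neighbouring oxygens, and the thiophene ring as its one substituent. C6 is a stereocentre in the product, drawn as one enantiomer. In this class two molecules become one; both reaction energies are differences between the separate, relaxed molecules of the two sides, product side less reactant side; the level is B3LYP-D3(BJ)/def2-SVP in the gas phase, for geometries and harmonic frequencies too. In electronic energy the reaction energy is -65.2 kcal/mol, with zero-point energy -60.0 kcal/mol: this step's correction comes to +5.2 kcal/mol. The correction is a change in zero-point energy, the energy that every vibration keeps even at absolute zero: two molecules end as one, so free motion has turned into further vibrations, and the product side holds more zero-point energy. Taking every class together, over 22,029 computed steps in which two molecules become one, none larger than 28 non-hydrogen atoms, the median correction is +4.5 kcal/mol, four in five from +3.4 kcal/mol to +5.6 kcal/mol; where no class is known, add 4.5 kcal/mol to the electronic reaction energy and keep a margin of 1.1 kcal/mol. That margin comes from the classes counted, most of them cycloadditions, and holds less often outside them. Among 241 counted steps of this class the median correction is +5.1 kcal/mol; +4.5 kcal/mol to +5.5 kcal/mol holds four in five; the step told here stands inside that range. The finer rule puts the reaction energy with zero-point energy of a further step of the class at its electronic reaction energy plus 5.1 kcal/mol, margin 0.6 kcal/mol (how far that range reaches from its median); it is the correction's spread that the margin measures: how accurate the reaction energy is at this level is another matter. This step by the coarser rule: -60.7 kcal/mol, against -60.0 kcal/mol from the calculation, a gap of 0.7 kcal/mol, inside that rule's margin of 1.1 kcal/mol. Worked with the class's median, -65.2 kcal/mol plus 5.1 kcal/mol comes to -60.1 kcal/mol, 0.1 kcal/mol from the computed -60.0 kcal/mol, inside the class's margin of 0.6 kcal/mol; here the class's rule comes nearer.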